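The forecaster could see the drawn structures and the bonds that change, and it saw no number of the calculation. The step as drawn is `CC(C)(C)c1cccc(Nc2c(N[C@H]3CC[C@H](O[c:7]4ccc(S(C)(=O)=O)[cH:2][cH:3]4)CC3)c(=O)c2=O)c1.[CH3:1]>>CC(C)(C)c1cccc(Nc2c(N[C@H]3CC[C@H](O[C:7]4=CC=C(S(C)(=O)=O)[CH:2][C@@H:3]4[CH3:1])CC3)c(=O)c2=O)c1`. C1 is the carbon of the methyl radical. C7 is the ring carbon that bears the ether oxygen, C3 is its ring neighbour, and C2 stands next to C3 and is bonded to the ring carbon with the methylsulfonyl group. The new bond is C3-C1. In the drawn product C3 carries C1, and the six-membered ring shows two carbon-carbon double bonds and a radical centre at C2. The change drawn is an attack of a small carbon radical at a ring carbon of a six-membered aromatic ring.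

The forecaster judged the far end of the substrate to be a remote spectator. It reasoned that the unpaired electron of the adduct would spread over C2, C7 and the sulfonyl-bearing carbon, but it was mistaken about the third site, which is in fact the ring CH para to C3. It argued that the alkoxy oxygen on C7 could donate into that radical. The forecaster pictured the methyl radical as nearly neutral or slightly nucleophilic. It reasoned that the sulfonyl group should lower the barrier somewhat by lowering the ring's acceptor orbital. It expected only a smaller, mixed effect from the alkoxy group. The forecaster took an unsubstituted benzene ring as its reference for the barrier. It reasoned that a strong new carbon-carbon sigma bond would offset the cost to the ring. It expected the substituents and dispersion attraction in this large substrate to bring the barrier somewhat below that reference. The forecaster expected a clearly exothermic step, so it reasoned that the transition state should be early. It concluded that the forming C3-C1 bond should remain long there, far from its final length.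

Turning to the calculation, gas-phase electronic energy is meant, measured from the isolated molecules. OrbMol v2 (a neural network potential) supplied the energies and geometries.

The calculation gives a barrier of 7.5 kcal/mol. The blind forecast of 7.0 kcal/mol for the barrier came out 0.5 kcal/mol too low. The two sides of the step differ by a -18.2 kcal/mol reaction energy between the isolated, relaxed molecules of the two sides. The path started from a single initial conformer.

The geometries come next. The ring bonds at C3 show C3-C2 at 1.38 Å at the path's start and C7-C3 at 1.40 Å at the reactant end. At the transition state the same ring bonds show C3-C2 at 1.41 Å in the transition state and C7-C3 at 1.42 Å at the saddle point. The optimised product has C3-C2 of length 1.50 Å at the end of the path, C7-C3 at 1.50 Å at the path's end and C3-C1 at 1.54 Å at the product end. The new bond at the transition state stands with C3-C1 at 2.18 Å at the saddle. The forecast of 2.30 Å for C3-C1 proved 0.12 Å too long. The potential approximates ωB97M-V/def2-TZVPD. To match DFT on like steps, the energy of the separated reactants was raised by four tenths of a kcal/mol.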